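`N[C:2](N)=[CH2:8].C[C:6](=O)[CH:1](C)C`

The bonds to be made and broken at C1, C2, C6 and C8 are read from the labelled reaction `N[C:2](N)=[CH2:8].C[C:6](=O)[CH:1](C)C>>C[C:6](=O)[CH2:8][C:2](N)(N)[CH:1](C)C`. Sorted by what happens to the bonds, this step stands with steps that start from two molecules, from a public data set, recomputed at one level, in which likewise two carbon-carbon bonds form, a carbon-carbon bond breaks and a carbon-carbon double bond becomes a single bond. The sorting looks at the changing bonds and at which of them share an atom, at nothing beyond in the molecules; the members hold up to 10 non-hydrogen atoms. One molecule is an alkene with two amino groups on the same carbon: C2 carries both of them, C8 carries two hydrogens, and a double bond joins C2 to C8. The other molecule is methyl isopropyl ketone. Its carbonyl carbon, C6, carries the oxygen and a methyl group, and a single bond joins it to C1, the branching carbon of the isopropyl group, which carries one hydrogen and two methyl groups. Two new bonds join the molecules: C1-C2 forms, so the branching carbon becomes attached to the carbon with the amino groups, and C6-C8 forms, so the carbonyl carbon becomes attached to the carbon with the two hydrogens. C1-C6 breaks, and C2-C8 drops to a single bond. At the saddle point the reacting atoms C1, C2, C8 and C6 form a ring of four atoms. In the product, the two alkene carbons stand between the carbonyl carbon and the branching carbon. C2 now bears four groups and no hydrogen: the two amino groups, C8 and C1, and C8 is a methylene group bonded to C2 and C6. One level throughout, B3LYP-D3(BJ)/def2-SVP, gas phase, geometries and harmonic frequencies included; in this class two molecules meet at the saddle point; each barrier is taken from the separated molecules. The energy that vibrations keep at absolute zero, the zero-point energy, differs between starting point and saddle point: that difference is added to the electronic barrier. +0.8 kcal/mol: that is the correction of this step, whose barrier is 45.7 kcal/mol in electronic energy and 46.5 kcal/mol with zero-point energy. In the 186 steps counted for this class the median correction is +0.9 kcal/mol, four in five from +0.1 kcal/mol to +1.5 kcal/mol; this step's correction lies inside that range. To estimate a further step of this class, add 0.9 kcal/mol to its electronic barrier and expect to be within 0.8 kcal/mol, as for at least four in five counted steps. The rule's answer for this step is 46.6 kcal/mol, the calculated barrier 46.5 kcal/mol; they part by 0.1 kcal/mol: inside the margin. On the same geometries the more reliable ωB97M-V/def2-TZVP gives this step an electronic barrier of 54.8 kcal/mol.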